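Looking at `COC(=O)[N:5]=[N+:6]=[N-:8].COC(=O)C[C:3]#[C:9]C>>COC(=O)C[c:3]1[n:8][n:6][n:5](C(=O)OC)[c:9]1C`, the forecaster thought that the ester group on N5 would withdraw electron density from the azide. As drawn, from left to right, this step is a 1,3-dipolar cycloaddition of an azide to an alkyne. Partner A is `COC(=O)[N:5]=[N+:6]=[N-:8]`, which bears N5, N6 and N8, and partner B is `C[C:9]#[C:3]CC(=O)OC`, which bears C3 and C9. The product as drawn carries a five-membered ring. Two bonds form, N5-C9 and N8-C3. N5 bears an ester group, C9 bears a methyl group, and C3 bears a methylene joined to a second ester group.

What has to be known before anything else is how hard this addition ought to be. The forecaster reasoned that the ester group would pull down the acceptor orbital of the azide and so help the addition. The forecaster argued that the methyl group and the ester-bearing methylene would neither conjugate with the triple bond nor strongly polarize it. The alkyne was thought to be essentially unactivated. An internal alkyne was also thought to be more demanding than a terminal one. The forecaster concluded that the helpful azide should only partly make up for the ordinary alkyne.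

And what should the saddle point look like? Both forming bonds were expected to be still long, with neither close to its final length. The forecaster concluded that the transition state would therefore be central on the path. The forecaster expected N8-C3 to be slightly the shorter of the two, since N8 should be the more reactive terminus and C3 was mistakenly thought to bear the less demanding group, though its ester-bearing methylene is in fact bulkier than the methyl group on C9. N5-C9 would be a little longer, because the ester-bearing N5 and the methyl-bearing C9 should get in each other's way.

So what does the climb cost? What follows is enthalpy at PBE0-D3(BJ)/def2-TZVP on geometries from B3LYP-D3(BJ)/def2-SVP in the gas phase, with each barrier counted from the separated molecules, wherever nothing else is named. Bending each molecule into its saddle-point shape is the first item to ask about. The electronic distortion energy of partner A at B3LYP-D3(BJ)/def2-SVP in the gas phase, 20.4 kcal/mol, is larger than that of partner B, 7.9 kcal/mol. What do the two distorted partners win back once they touch? Their contact brings an electronic interaction energy of -15.6 kcal/mol between the two distorted partners at the transition state at B3LYP-D3(BJ)/def2-SVP in the gas phase. The 20.4 kcal/mol of electronic energy to distort partner A, the 7.9 kcal/mol of electronic energy to distort partner B and the electronic interaction energy of -15.6 kcal/mol between them add up to the barrier of 12.7 kcal/mol in electronic energy above the separated molecules at B3LYP-D3(BJ)/def2-SVP in the gas phase. The calculation gives a 16.9 kcal/mol barrier in enthalpy above the separated molecules at PBE0-D3(BJ)/def2-TZVP//B3LYP-D3(BJ)/def2-SVP in the gas phase. The blind forecast of 24.0 kcal/mol for the barrier in enthalpy above the separated molecules at PBE0-D3(BJ)/def2-TZVP//B3LYP-D3(BJ)/def2-SVP in the gas phase was 7.1 kcal/mol too high.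

A sceptic also wants to know what lies past the summit. Between the two sides of the reaction stands a reaction energy of -67.5 kcal/mol in enthalpy between the separate, relaxed molecules of the two sides at PBE0-D3(BJ)/def2-TZVP//B3LYP-D3(BJ)/def2-SVP in the gas phase. Which frontier orbitals face each other across the narrower gap? The gap from the HOMO of partner A to the LUMO of partner B at B3LYP-D3(BJ)/def2-SVP, 8.4 eV, is larger than the gap from the HOMO of partner B to the LUMO of partner A at B3LYP-D3(BJ)/def2-SVP, 5.4 eV. The second of those gaps joins the HOMO of partner B at -6.9 eV at B3LYP-D3(BJ)/def2-SVP to the LUMO of partner A at -1.5 eV at B3LYP-D3(BJ)/def2-SVP.

Next comes the geometry of the saddle point, one bond at a time. How long is the bond from N5 to C9 there? The optimised structure has N5-C9 at 2.32 Å at the transition state. The forecast of 2.24 Å for N5-C9 was 0.08 Å too short, which counts as a hit. And the bond from N8 to C3? The computed geometry places N8-C3 at 2.16 Å. The forecast of 2.18 Å for N8-C3 was 0.02 Å too long, which counts as a hit.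

A length means little without a yardstick, and a bond order needs one too. The bond orders are of Wiberg's kind, in the IAO basis and the charges are IAO charges, at B3LYP-D3(BJ)/def2-SVP. The yardstick for length is the finished ring, with N5-C9 at 1.38 Å at the product end of the path and N8-C3 at 1.37 Å. What do the bonds themselves look like at the saddle point? The forming bonds carry a bond order of 0.20 for N5-C9 at the transition state and a bond order of 0.29 for N8-C3. The old multiple bonds stand at a bond order of 2.17 for N6-N8 and a bond order of 2.47 for C9-C3. Measured against the whole change, N5-C9 has made 17% of its change in bond order, and N8-C3 has made 23% of its change in bond order. The two forming bonds have made 20% of their change in bond order on average. How evenly is that progress shared between the two? The measure for this is a synchronicity of 0.85 at the transition state. Does anything stand between the separated molecules and the ring on the way? The path runs in one stage. Where on that path, then, does the saddle point sit? The blind forecast that the transition state would be central does not hold: this is an early transition state.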